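In `C[C@@H:4]([C:1](C=O)=[O:9])[Si:6](C)(C)C>>C/[CH:4]=[C:1](\C=O)[O:9][Si:6](C)(C)C`, the bond to be made is Si6-O9 and the bond to be broken is Si6-C4. The step drawn here, read from left to right, is a 1,3-shift of a silyl group from carbon to oxygen. The reactant, `C[C@@H:4]([C:1](=[O:9])C=O)[Si:6](C)(C)C`, is an open chain of four carbon atoms: a methyl group, C4, C1 and a formyl group at the other end. C4 is a stereocentre and carries four different groups: the methyl group, a hydrogen, the trimethylsilyl group through Si6, and C1. C1 is a ketone carbon, doubly bonded to O9 and singly bonded to C4 and to the formyl carbon, which places two carbonyl groups side by side. O9 has no bond other than its double bond to C1. Si6 bears three methyl groups and has C4 as its fourth partner. Si6 and O9 are not bonded in the reactant; the atoms between them are C4 and C1. The molecule is neutral and has no formal charges. Besides the bonds to silicon, two bonds of the backbone change: C4-C1 rises to a double bond, and C1-O9 drops to a single bond. The product is the silyl enol ether `C/[CH:4]=[C:1](\C=O)[O:9][Si:6](C)(C)C`. New in it are the Si6-O9 bond and the C4-C1 double bond. C4 now bears the methyl group and a hydrogen and is no longer a stereocentre, C1 bears the formyl group and O9, and O9 links C1 to the trimethylsilyl group. Gas phase, electronic energies, barriers from the reactant at its lowest located minimum; the geometries come from B3LYP-D3(BJ)/def2-SVP. This step's barrier reads 33.5 kcal/mol at M06-2X/def2-TZVP and 32.5 kcal/mol at ωB97M-V/def2-TZVP, a move by -1.0 kcal/mol. Over 118 steps of the class, computed alike, that change has a median of -0.6 kcal/mol; its middle eight tenths run from -0.9 kcal/mol to -0.4 kcal/mol: this step lies under the lower end of that span. For a next step of this class computed alike: add the class's median to the barrier at M06-2X/def2-TZVP and allow for 0.3 kcal/mol: in eight of ten or more of these steps the sum lay that near the barrier at ωB97M-V/def2-TZVP. For this step the sum did not come within the allowance: 32.9 kcal/mol, 0.4 kcal/mol from its barrier at ωB97M-V/def2-TZVP; with nothing added the two barriers lie 1.0 kcal/mol apart; this step is one of the 118 steps counted.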